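Three bonds have to be made or broken in `CC(C)O[CH2:7][CH2:9][O:2][CH:3]=[O:4]>>CC(C)O[CH:7]=[CH2:9].[O:2]=[CH:3][OH:4]`: H7-O4, H7-C7 and C9-O2. The step drawn here, read from left to right, is an ester pyrolysis (syn elimination of an acid from a carboxylic or carbonic ester).

The starting material, `CC(C)O[CH2:7][CH2:9][O:2][CH:3]=[O:4]`, is a formate ester. Reading along its chain, there is an isopropyl group, an ether oxygen, then C7, then C9, then the ester oxygen O2, then the formyl carbon C3 with its carbonyl oxygen O4. Of the two products, `C=COC(C)C` is isopropyl vinyl ether and `O=CO` is formic acid. One molecule goes in and two come out, and no formal charge appears in any of the drawn structures.

Now the bookkeeping. H7 is one of the two hydrogens on C7. H7-C7 breaks and C9-O2 breaks, so those are the two bonds lost. H7-O4 is the one new bond, and it makes the hydroxyl group of the acid. The remaining changes are in bond order: C7-C9 rises to a double bond, O2-C3 rises to a double bond, and C3-O4 drops to a single bond. The two oxygens of the ester therefore swap jobs. O4 is the carbonyl oxygen in the ester and the hydroxyl oxygen in the acid, while O2 is the singly bonded ester oxygen in the reactant and the carbonyl oxygen in the acid.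

The split runs through C9-O2. Everything on the C9 side goes into the vinyl ether, and everything on the O2 side goes into the acid. H7 is the one atom that crosses from one fragment to the other.

Next, what the reacting atoms carry. C7 bears the isopropoxy group, H7 and one further hydrogen. C9 bears two hydrogens, and its only other neighbours are C7 and O2. C3 bears one hydrogen and no alkyl group. In the product the isopropoxy oxygen stands on C7, one carbon of the new double bond, and C9 is the methylene end. At the saddle point the reacting atoms form a ring of six atoms: H7, C7, C9, O2, C3 and O4.

How far a bond has come means the share that it has made of its change in Wiberg bond order between the path's two ends; energies are electronic, at B3LYP-D3(BJ)/def2-SVP, in the gas phase, counted from the minimum at the reactant end of the path. 49.4 kcal/mol is the barrier, +6.4 kcal/mol the reaction energy. The saddle point in numbers: H7-O4 1.34 Å (bond order 0.33), H7-C7 1.31 Å (bond order 0.48) and C9-O2 2.05 Å (bond order 0.34). On the mean the three forming and breaking bonds have come 52% of their way at the saddle point; the 208 steps of its class computed alike show a median of 53%, eight of ten between 50% and 55%: this step lies inside that span. Halved at the median of their reaction energies, +8.8 kcal/mol, these steps show a median of 52% at the saddle points of the less uphill half and of 53% in the other half: within a point of each other: in this class the two halves do not part; this step is of the less uphill half. Taken class by class, 154 classes computed alike: the classes' saddle points lie at a median of 26% in the third with the most downhill median reaction energies (-108.0 kcal/mol to -35.0 kcal/mol), 39% in the middle third, 51% in the third at the uphill end (-10.0 kcal/mol to +38.3 kcal/mol); this step's class, at +8.8 kcal/mol, belongs to the last third; for related steps textbooks know this direction, the more downhill the earlier the saddle point, as the Hammond postulate. A next step of this step's class has 3 points to allow for around the class's median: eight of ten or more of its steps keep within that.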